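Start with the drawn reactant, `C[O:2][CH2:9]C[O:8][N:7]=O`. A two-carbon chain carries a methoxy group at one end and a nitrite ester group at the other. C9 is the methylene carbon bonded to the ether oxygen O2, which also holds a methyl group. The neighbouring methylene carbon is bonded to O8, and O8 is bonded to N7, which has a doubly bonded oxygen as its only other partner.

The products are `C1[O:8][CH2:9]1` and `C[O:2][N:7]=O`. The ring product is a three-membered cyclic ether made of O8, C9 and the other chain carbon. The second product is the methyl ester of nitrous acid, with O2 now on N7. Reading one side against the other, four bonds are involved. C9-O8 forms and O2-N7 forms. C9-O2 breaks and O8-N7 breaks. In effect the two oxygens trade partners: O8 takes the carbon that O2 gives up, and O2 takes the nitrogen that O8 gives up. At the saddle point the reacting atoms O2, C9, O8 and N7 make a ring of four atoms.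

For someone who plans routes, the open questions are practical ones. How high is the barrier for such a swap within a single molecule? What does the reaction energy come to? And how does each number read when the energy is taken again at other levels of theory? The saddle point and the minima on both sides were optimised once, at B3LYP-D3(BJ)/def2-SVP, and every other level is a single point on those structures.

One convention comes before any energy: unless something else is named, an energy here is an electronic energy at B3LYP-D3(BJ)/def2-SVP in the gas phase, and a barrier is counted from the minimum at the reactant end of the path. For the step at the geometry's own level, the calculation finds an 82.6 kcal/mol barrier in electronic energy above the minimum at the reactant end of the path at B3LYP-D3(BJ)/def2-SVP in the gas phase. Across the path it yields a reaction energy in electronic energy between the minima at the two ends of the path at B3LYP-D3(BJ)/def2-SVP in the gas phase that comes to 24.4 kcal/mol.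

Next in line by name is the level that leaves off the dispersion term. There the saddle point stands at an 83.4 kcal/mol barrier in electronic energy above the minimum at the reactant end of the path at B3LYP/def2-SVP//B3LYP-D3(BJ)/def2-SVP in the gas phase. On the part of that term, at B3LYP-D3(BJ)/def2-SVP, in electronic energy, the D3(BJ) dispersion term moves the barrier, counted from the minimum at the reactant end of the path, by 0.8 kcal/mol, which counts as about the same. Between the two end minima this level has a reaction energy in electronic energy between the minima at the two ends of the path at B3LYP/def2-SVP//B3LYP-D3(BJ)/def2-SVP in the gas phase that comes to 23.6 kcal/mol.

The remaining level has another functional and another basis set. Its single points put the saddle point at a 97.1 kcal/mol barrier in electronic energy above the minimum at the reactant end of the path at M06-2X/def2-TZVP//B3LYP-D3(BJ)/def2-SVP in the gas phase. Against the geometry's own level, going from B3LYP-D3(BJ)/def2-SVP to M06-2X/def2-TZVP//B3LYP-D3(BJ)/def2-SVP, in electronic energy in the gas phase, raises the barrier, counted from the minimum at the reactant end of the path, by 14.5 kcal/mol. For the two end minima the same single points return a reaction energy in electronic energy between the minima at the two ends of the path at M06-2X/def2-TZVP//B3LYP-D3(BJ)/def2-SVP in the gas phase that comes to 21.2 kcal/mol.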